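Here is the step you have in front of you today: `CC(C)C[C:6]1=[CH:4][CH:8]=[CH:9][CH2:2][S:7]1>>CC(C)C[C:6](/[CH:4]=[CH:8]\[CH:9]=[CH2:2])=[S:7]`. What would you look at first? The forecaster reasoned that the new thiocarbonyl group would be weak, since sulfur should overlap poorly with carbon.

Now read the drawing with me. On the left, S7 sits in a six-membered ring, bonded to C6 and to C2. C6 carries the isobutyl group and a double bond to C4, C8 and C9 share the other ring double bond, and C2 is the one saturated ring carbon. On the right, S7-C2 breaks, C6 has a double bond to S7, C4-C6 and C8-C9 drop to single bonds, C4-C8 and C2-C9 rise to double bonds, and the chain through C4, C8 and C9 ends in a methylene group at C2. As drawn, from left to right, this step is a six-electron ring opening of a 2H-thiopyran, in which the bond from sulfur to the saturated ring carbon breaks, to an open-chain thiocarbonyl compound with a cis middle double bond.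

What would all this mean for the energy? The forecaster reasoned, mistakenly, that the cyclic conjugation of the ring would be lost as well: the ring has none to lose, since the saturated C2 interrupts its pi system. The forecaster expected a clearly endothermic opening. The isobutyl group was thought to help the thiocarbonyl group only slightly. The forecaster argued that nothing on C2 would help the rupture. With that the forecaster guessed a figure for the barrier.

And the breaking bond? The forecaster reasoned that a long, soft bond in an endothermic step should be stretched considerably at the transition state. The forecaster pictured partly developed pi bonds along the chain and a stretched carbon-sulfur contact. The forecaster judged that such a transition state would sit in the middle of the path.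

Now you open the calculation: here the level is ωB97M-V/def2-TZVP//B3LYP-D3(BJ)/def2-SVP in the gas phase, energies are told in electronic energy and a barrier is measured from the minimum at the reactant end of the path, save where something else is named. Take the overall balance first, where you have a reaction energy of 24.5 kcal/mol at ωB97M-V/def2-TZVP//B3LYP-D3(BJ)/def2-SVP in the gas phase, in electronic energy, between the minima at the two ends of the path. How high is the saddle point? The calculation gives a barrier of 31.8 kcal/mol at ωB97M-V/def2-TZVP//B3LYP-D3(BJ)/def2-SVP in the gas phase, in electronic energy, above the minimum at the reactant end of the path. The blind forecast of 31.0 kcal/mol for the barrier in electronic energy above the minimum at the reactant end of the path at ωB97M-V/def2-TZVP//B3LYP-D3(BJ)/def2-SVP in the gas phase lies 0.8 kcal/mol under the calculated value and counts as a hit.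

The optimised saddle point has a single imaginary frequency of 274i cm-1. How far has the breaking bond stretched by then? The path starts from S7-C2 measuring 1.83 Å at the reactant end of the path and arrives at S7-C2 measuring 2.60 Å at the transition state. The forecast of 2.32 Å for S7-C2 is 0.28 Å shorter than the calculated value.

Next, the electrons: bond orders are Wiberg bond orders in the IAO basis and charges are IAO charges, at B3LYP-D3(BJ)/def2-SVP. The two atoms that part carry a charge of 0.16 e on S7 at the reactant end of the path and a charge of -0.32 e on C2. Then you read a charge of -0.06 e on S7 at the transition state and a charge of -0.21 e on C2.

What do the bonds around the ring look like at the saddle point? You find S7-C2 with a bond order of 0.31, beside S7-C6 with a bond order of 1.55 and C2-C9 with a bond order of 1.57. The rest of the chain shows C8-C4 with a bond order of 1.49, C9-C8 with a bond order of 1.32 and C4-C6 with a bond order of 1.30. Along the path the bonds change in one stage. S7-C2 has made 74% of its change in bond order at the transition state. And the position of the saddle point on the path? The blind forecast that the transition state would be central does not hold: this is a late transition state.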